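Look at what sits on the reacting atoms, and take the step as drawn: `O=C1CC[N+:6](=[CH2:2])[N-:1]1.Clc1ccccc1C[C:8]#[CH:7]>>O=C1CC[N:6]2[CH2:2][CH:7]=[C:8](Cc3ccccc3Cl)[N:1]12`. In `[CH2:2]=[N+:6]1CCC(=O)[N-:1]1` the ring nitrogen N1 carries a formal negative charge and stands next to the carbonyl group. Its neighbour N6 carries a formal positive charge and holds the methylene end C2 by a double bond. In `[CH:7]#[C:8]Cc1ccccc1Cl` the triple bond joins C7, which bears one hydrogen, to C8, which bears a methylene group leading on to a chlorinated benzene ring.

The step drawn here, read from left to right, is a 1,3-dipolar cycloaddition of an azomethine imine to an alkyne.

Two bonds form, C2-C7 and N1-C8. In the same step C2-N6 drops to a single bond and C7-C8 drops to a double bond.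

What would you expect from these structures alone? The forecaster reasoned that the methylene group insulates the chlorobenzyl group, so that the alkyne should count as unactivated. It thought that no strong donor or acceptor should be there to lower the barrier. The forecaster reasoned that the carbonyl on N1 should stabilise the negative charge of the dipole and raise the barrier somewhat. The forecaster expected distortion of the linear alkyne to add to the cost. For the overall energy, the forecaster reasoned that the step trades two pi bonds and separated charge for two new single bonds, and it expected an exothermic reaction.

Now for the calculation. Unless something else is named, an energy here is an electronic energy at ωB97M-V/def2-TZVP on geometries from B3LYP-D3(BJ)/def2-SVP in the gas phase and a barrier is counted from the separated molecules. For this step it yields a barrier of 6.8 kcal/mol above the separated molecules, in electronic energy at ωB97M-V/def2-TZVP//B3LYP-D3(BJ)/def2-SVP in the gas phase. The blind forecast of 19.0 kcal/mol for the barrier in electronic energy above the separated molecules at ωB97M-V/def2-TZVP//B3LYP-D3(BJ)/def2-SVP in the gas phase lies 12.2 kcal/mol over the calculated value.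

But is that the only number you could call the barrier? Take zero-point energy first. The step then shows a barrier of 8.2 kcal/mol above the separated molecules, in electronic energy with zero-point energy at ωB97M-V/def2-TZVP//B3LYP-D3(BJ)/def2-SVP in the gas phase. Next comes a barrier of 7.7 kcal/mol above the separated molecules, in enthalpy at ωB97M-V/def2-TZVP//B3LYP-D3(BJ)/def2-SVP in the gas phase.

What is the free energy of activation? It is the quantity that enters a rate: the gap between the starting molecules and the transition state at a stated temperature and standard state.

For this step we find a barrier of 22.1 kcal/mol above the separated molecules, in free energy (harmonic, 1 atm) at ωB97M-V/def2-TZVP//B3LYP-D3(BJ)/def2-SVP in the gas phase. Seen as a shift, going from electronic energy to free energy (harmonic, 1 atm) at B3LYP-D3(BJ)/def2-SVP in the gas phase raises the barrier, counted from the separated molecules, by 15.3 kcal/mol. And the low modes? Their treatment brings a barrier of 22.7 kcal/mol above the separated molecules, in free energy (low modes after Grimme, 1 atm) at ωB97M-V/def2-TZVP//B3LYP-D3(BJ)/def2-SVP in the gas phase. What about the standard state? The harmonic treatment now brings a barrier of 20.2 kcal/mol above the separated molecules, in free energy (harmonic, 1 M) at ωB97M-V/def2-TZVP//B3LYP-D3(BJ)/def2-SVP in the gas phase. The low-mode treatment brings a barrier of 20.8 kcal/mol above the separated molecules, in free energy (low modes after Grimme, 1 M) at ωB97M-V/def2-TZVP//B3LYP-D3(BJ)/def2-SVP in the gas phase.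

Where does the step lead? The path ends with a reaction energy that comes to -53.1 kcal/mol between the minima at the two ends of the path, in electronic energy at ωB97M-V/def2-TZVP//B3LYP-D3(BJ)/def2-SVP in the gas phase. The same path carries a reaction energy that comes to -54.3 kcal/mol between the minima at the two ends of the path, in electronic energy at B3LYP-D3(BJ)/def2-SVP in the gas phase. The two sides carry a reaction energy that comes to -61.7 kcal/mol between the separate, relaxed molecules of the two sides, in electronic energy at ωB97M-V/def2-TZVP//B3LYP-D3(BJ)/def2-SVP in the gas phase. The blind forecast of -48.0 kcal/mol for the reaction energy in electronic energy between the separate, relaxed molecules of the two sides at ωB97M-V/def2-TZVP//B3LYP-D3(BJ)/def2-SVP in the gas phase lies 13.7 kcal/mol over the calculated value.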